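Which groups sit on or next to the reacting atoms of `C[Si](C)(C)[C:4]1=[CH:7][CH:9]=[CH:2][CH2:3][S:5]1>>C[Si](C)(C)[C:4](/[CH:7]=[CH:9]\[CH:2]=[CH2:3])=[S:5]`? S5 has two ring neighbours, C3 and C4. C3 carries two hydrogens and no other group. C4 carries the trimethylsilyl group, bonded through silicon, and has no hydrogen. C2, the other neighbour of C3, carries one hydrogen.

The step drawn here, read from left to right, is a six-electron ring opening of a 2H-thiopyran, in which the bond from sulfur to the saturated ring carbon breaks, to an open-chain thiocarbonyl compound with a cis middle double bond.

What is the molecule on the left? `C[Si](C)(C)[C:4]1=[CH:7][CH:9]=[CH:2][CH2:3][S:5]1` is a six-membered ring of S5, C4, C7, C9, C2 and C3, in that order. Double bonds join C4 to C7 and C9 to C2, and C7 and C9 each carry one hydrogen.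

What is the molecule on the right? `[CH2:3]=[CH:2]/[CH:9]=[CH:7]\[C:4](=[S:5])[Si](C)(C)C` is an open chain with S5 at one end and C3 at the other, running through C4, C7, C9 and C2. C3 is a methylene end, and C4 is the thiocarbonyl carbon.

Which bonds differ between the two sides? S5-C3 breaks, and no new bond joins atoms that were apart. S5-C4 rises to a double bond. C3-C2 rises to a double bond. C9-C7 rises to a double bond. C2-C9 drops to a single bond. C7-C4 drops to a single bond.

Only the level of the energy changes: the geometries are those of B3LYP-D3(BJ)/def2-SVP; a reaction energy is the difference between the reactant and the product, each at its lowest located minimum; all energies are electronic energies in the gas phase.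

This step's reaction energy reads 17.7 kcal/mol at B3LYP-D3(BJ)/def2-SVP and 24.4 kcal/mol at ωB97M-V/def2-TZVP, a shift of +6.7 kcal/mol.

In this class, with 290 steps counted, the shift has a median of +5.6 kcal/mol, eight of ten from +3.8 kcal/mol to +7.0 kcal/mol; this step, one of those counted, lies inside that span.

As to a further step of the class, add 5.6 kcal/mol to the value at B3LYP-D3(BJ)/def2-SVP, and the result estimates its reaction energy at ωB97M-V/def2-TZVP, with a margin of 1.8 kcal/mol (how far the span above reaches from its median); what the margin covers is the shift's spread among the counted steps, not the error of either level.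

On this step: 17.7 kcal/mol plus 5.6 kcal/mol gives 23.3 kcal/mol, against 24.4 kcal/mol at ωB97M-V/def2-TZVP; the difference, 1.1 kcal/mol, is inside the margin.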